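`CCC[N:3]1C[C@H:9]1C`

Two bonds have to change, and a sceptic wants them named at the outset: N3-H9 forms, and C9-H9 breaks. The starting molecule is `CCCN1C[C@H]1C`, written with labels as `CCC[N:3]1C[C@H:9]1C`. It holds a ring of three atoms made of the nitrogen N3, a methylene carbon and the carbon C9. N3 carries a propyl chain. C9 carries a methyl group and the hydrogen H9. The product is `CCC[NH+:3]1C[C-:9]1C`. In it the former H9 sits on N3, which now bears a formal positive charge, and C9 bears a formal negative charge. N3 and C9 are direct neighbours in the ring, so the hydrogen passes from one atom to the atom bonded to it, and H9, C9 and N3 make up a ring of three atoms at the transition state.

What has to be known? How high is the barrier? Where on the path does the transition state lie? Does the path run in one stage or in several? How do the two bonds stand at chosen points along the way?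

Any word on how much of a bond is present needs a definition, and here by bond order is meant the Wiberg bond order in the IAO basis, by charge the IAO charge. Any energy needs a convention as well: the level is B3LYP-D3(BJ)/def2-SVP in the gas phase and the energies are given in electronic energy, unless something else is named; a barrier is counted from the minimum at the reactant end of the path.

On the number of stages, the calculation finds that the path runs in one stage.

Now to the hydrogen itself, on its way between the two ring atoms. What are its two distances on the climb, and what does that geometry cost? The calculation gives that at 30% of the stretch of the path in which the bonds change the electronic energy at B3LYP-D3(BJ)/def2-SVP in the gas phase is 72.2 kcal/mol above the minimum at the reactant end of the path, with N3-H9 at 1.41 Å (bond order 0.23), C9-H9 at 1.21 Å (0.69).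

The next thing to look for is the top. According to the calculation, the transition state lies at 52% of the stretch of the path in which the bonds change, and judged by how far the bond changes have come, the transition state is central.

How do the two bonds pass through the middle of their changes? For the bond to nitrogen, N3-H9 reaches half of its change at 48% of the stretch of the path in which the bonds change. For the bond to carbon, C9-H9 reaches half of its change at 46% of that stretch.

How high is the top? The calculation gives a barrier of 77.2 kcal/mol in electronic energy above the minimum at the reactant end of the path at B3LYP-D3(BJ)/def2-SVP in the gas phase. A sceptic asks for a second opinion on the same geometry, and that calculation gives a barrier of 75.3 kcal/mol in electronic energy above the minimum at the reactant end of the path at ωB97M-V/def2-TZVP//B3LYP-D3(BJ)/def2-SVP in the gas phase.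

What remains is the product side. There the thing to look at is the contact left between H9 and C9, the bond of H9 to N3, and the energy of that arrangement. The calculation finds that at 97% of the stretch of the path in which the bonds change the electronic energy at B3LYP-D3(BJ)/def2-SVP in the gas phase is 71.5 kcal/mol above the minimum at the reactant end of the path, with N3-H9 at 1.06 Å (bond order 0.80), C9-H9 at 1.71 Å (0.11).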